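Bonds to make in `FC(F)[C:3]#[N+:7][S-:2].COC[C:8](c1ncco1)=[O:9]>>COC[C@:8]1(c2ncco2)[C:3](C(F)F)=[N:7][S:2][O:9]1`: C3-C8 and S2-O9, with none to break outright. The step drawn here, read from left to right, is a 1,3-dipolar cycloaddition of a nitrile sulfide to a carbonyl group. This way round is one of two ways in which these two partners could add; calculation alone does not settle which way such partners take in an experiment.

Left side, the three-atom chain: C3 carries a difluoromethyl group and is triply bonded to N7. N7 has the formal plus charge, and S2, bonded to N7 at the end of the chain, has the formal minus. The partner is a ketone, with C8 doubly bonded to O9. C8 also carries a methoxymethyl group and an oxazole ring, attached through the ring carbon that lies between the ring nitrogen and the ring oxygen.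

Right side: one neutral molecule stands in place of the two, with the formal charges gone. C3-C8 is a new bond, joining the carbon end of the chain to the carbonyl carbon. S2-O9 is the new bond at the other end, sulfur to oxygen, and it closes a five-membered ring of C8, C3, N7, S2 and O9. C3-N7 drops to a double bond, and C8-O9 drops to a single bond. C3 goes from two neighbours to three: the difluoromethyl carbon, N7 and C8. S2 and O9 each go from one neighbour to two. C8 goes from three neighbours to four, all different, and the product is drawn as a single configuration at that centre.

A reaction energy is the difference between the separate, relaxed molecules of the two sides; one set of geometries, optimised at B3LYP-D3(BJ)/def2-SVP, serves both levels; the energies are electronic, in the gas phase. From B3LYP-D3(BJ)/def2-SVP to B3LYP-D3(BJ)/def2-TZVP this step's reaction energy goes from -22.3 kcal/mol to -20.8 kcal/mol, a shift of +1.5 kcal/mol. Among the 63 steps counted for this class, shifts run from +2.2 kcal/mol to +3.5 kcal/mol in eight cases of ten, with a median of +2.9 kcal/mol; this step, not one of those counted, lies under that span. Given a further step of the class, the reaction energy at B3LYP-D3(BJ)/def2-TZVP is estimated as the one at B3LYP-D3(BJ)/def2-SVP plus 2.9 kcal/mol; the margin is 0.7 kcal/mol, that span's farthest reach from its median; it is the shift's spread that the margin measures: how near either level comes to the true value is another matter. On this step: -22.3 kcal/mol plus 2.9 kcal/mol gives -19.4 kcal/mol, against -20.8 kcal/mol at B3LYP-D3(BJ)/def2-TZVP, 1.4 kcal/mol away, outside the margin. On the same geometries the more reliable ωB97M-V/def2-TZVP gives this step a reaction energy of -33.8 kcal/mol.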